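`[CH:1]#[N+:8][S-:2].Fc1ccc([CH:5]=[O:7])cc1`

Two bonds have to be made, C1-O7 and S2-C5, in the reaction `[CH:1]#[N+:8][S-:2].Fc1ccc([CH:5]=[O:7])cc1>>Fc1ccc([C@H:5]2[S:2][N:8]=[CH:1][O:7]2)cc1`. Each of them joins an atom of one partner to an atom of the other. As drawn, from left to right, this step is a 1,3-dipolar cycloaddition of a nitrile sulfide to a carbonyl group. No bond breaks as drawn. O7-C5 drops to a single bond, and C1-N8, drawn triple on the left, stands double on the right.

Read the partners atom by atom. In `[CH:1]#[N+:8][S-:2]` a chain of three atoms runs from C1 through N8 to S2; C1 carries the one hydrogen, N8 a formal plus charge and S2 a formal minus charge. In `Fc1ccc([CH:5]=[O:7])cc1` the aldehyde group has C5 doubly bound to O7, and C5 also carries a hydrogen and the benzene ring with its fluorine. The two ends of the chain are C1 and S2, and the two atoms of the carbonyl group are C5 and O7. C1 is to meet O7, and S2 is to meet C5. The product `Fc1ccc([C@@H:5]2[O:7][CH:1]=[N:8][S:2]2)cc1` holds a five-membered ring. Going round it from C5, the atoms are S2, N8, C1 and O7. Both formal charges are gone there, and the benzene ring with its fluorine hangs on C5 on both sides of the arrow.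

For the path itself, here the level is B3LYP-D3(BJ)/def2-SVP in the gas phase, energies are told in electronic energy and a barrier is measured from the complex of the two partners, save where something else is named. Likewise, by bond order is meant the Wiberg bond order in the IAO basis. The path has a single stage. The pairs to watch along it are C1 with O7 and S2 with C5. 24% of the way along the stretch of the path in which the bonds change, the electronic energy at B3LYP-D3(BJ)/def2-SVP in the gas phase lies 8.8 kcal/mol above the complex of the two partners; C1-O7 measures 2.10 Å (bond order 0.18), S2-C5 measures 2.78 Å (0.19).

Where does the transition state lie? The transition state lies at 37% of the stretch of the path in which the bonds change.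

How far have the two forming bonds come at that saddle point, judged by bond order? Early or late is judged here by the bond orders: on average the two forming bonds have come 32% of their way at the transition state (early under 40%, late over 60%), which makes it early; the place on the way, in per cent of the stretch, is a second measure.

How high is the transition state? The calculation gives a barrier of 10.5 kcal/mol at B3LYP-D3(BJ)/def2-SVP in the gas phase, in electronic energy, above the complex of the two partners. Beside it stands a barrier of 12.8 kcal/mol at ωB97M-V/def2-TZVP//B3LYP-D3(BJ)/def2-SVP in the gas phase, in electronic energy, above the complex of the two partners.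

How do C1-O7 and S2-C5 stand beyond the transition state? 76% of the way along the stretch of the path in which the bonds change, the electronic energy at B3LYP-D3(BJ)/def2-SVP in the gas phase lies 8.6 kcal/mol below the complex of the two partners; C1-O7 measures 1.40 Å (bond order 0.97), S2-C5 measures 2.34 Å (0.70). The point at 76% of that stretch is not the path's end: its energy stands 14.9 kcal/mol above the minimum at the product end of the path. The step has a reaction energy of -23.5 kcal/mol at B3LYP-D3(BJ)/def2-SVP in the gas phase, in electronic energy, between the minima at the two ends of the path. With the geometries unchanged, a better level, ωB97M-V/def2-TZVP, gives this step a reaction energy of -32.7 kcal/mol.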